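The bonds to be made and broken are read off the labelled reaction `O=[C:9]=[CH:3]Br.C1COC([CH:7]=[O:5])O1>>O=[C:9]1[C@H:3](Br)[C@H:7](C2OCCO2)[O:5]1`. The step drawn here, read from left to right, is a [2+2] cycloaddition of a ketene with a carbonyl compound to a beta-lactone. Two bonds form, C3-C7 and C9-O5. C3-C9 drops to a single bond, and C7-O5 drops to a single bond. The left side holds two separate molecules. One is bromoketene, in which C9 is the central carbon, double-bonded to the ketene oxygen and to C3, and C3 carries one hydrogen and one bromine. The other is an aldehyde with C7 as its carbonyl carbon and O5 as its carbonyl oxygen. C7 carries one hydrogen and a dioxolane ring, attached through the ring carbon that stands between the two ring oxygens. The right side holds one molecule, a beta-lactone with a four-membered ring. Within that ring C9 is bonded to C3 and to O5, and C7 links C3 to O5. C9 bears a carbonyl oxygen outside the ring. C3 and C7 each bear four different groups and are drawn as stereocentres with defined configuration. One set of geometries, optimised at B3LYP-D3(BJ)/def2-SVP, serves both levels; the energies are electronic, in the gas phase; a reaction energy is the difference between the separate, relaxed molecules of the two sides. At M06-2X/def2-TZVP this step's reaction energy is -38.8 kcal/mol; at ωB97M-V/def2-TZVP it is -40.2 kcal/mol: a shift of -1.4 kcal/mol. Within the class, over 383 counted steps, the same change of level shifts the reaction energy by -1.7 kcal/mol in the median, by -2.2 kcal/mol to -1.2 kcal/mol in eight of ten; this step, one of those counted, lies inside that span. For a further step of this class, take 1.7 kcal/mol off the value at M06-2X/def2-TZVP, and the result estimates that step's reaction energy at ωB97M-V/def2-TZVP, give or take 0.5 kcal/mol (how far that span reaches from its median); the margin tells how well the one level can stand in for the other in this class, not how accurate either is. This step by the rule: -38.8 kcal/mol less 1.7 kcal/mol comes to -40.5 kcal/mol; the calculation at ωB97M-V/def2-TZVP has -40.2 kcal/mol, a gap of 0.3 kcal/mol, inside the margin.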